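I look at the drawing before anything else. The step as drawn is `Cc1cc(-c2cc(F)cc(F)c2)c[c:2]([N:4]=[N+:9]=[N-:1])[n:7]1>>Cc1cc(-c2cc(F)cc(F)c2)c[c:2]2[n:4][n:9][n:1][n:7]12`. The azide chain N4, N9, N1 hangs on C2. C2 is bonded to the ring nitrogen N7. The other ring neighbour of N7 carries the methyl group. The difluorophenyl group sits on the ring carbon across from N7.

As drawn, from left to right, this step is an azide-tetrazole ring closure.

I commit to one new bond: N7-N1 forms. That closes a five-membered ring of C2, N4, N9, N1 and N7, fused to the six-membered ring. No bond is drawn as breaking.

How hard should this be? The forecaster reasoned that the azide had to bend while the lone pair of N7 attacked N1. It expected the barrier to come from that bending and from making the new nitrogen-nitrogen bond. It thought the difluorophenyl group would draw electron density away from N7. That should raise the barrier slightly and reduce the gain from closing the ring. It thought the methyl group would be forced close to N1 in the product. That closeness should raise the product and the late part of the path. It expected the closed form to remain the lower minimum all the same.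

Now I need an energy. Unless something else is named, an energy here is an electronic energy at ωB97M-V/def2-TZVP on geometries from B3LYP-D3(BJ)/def2-SVP in the gas phase and a barrier is counted from the reactant at its lowest located minimum.

How high is the saddle point? The calculation gives a barrier of 19.7 kcal/mol in electronic energy above the reactant at its lowest located minimum at ωB97M-V/def2-TZVP//B3LYP-D3(BJ)/def2-SVP in the gas phase. The blind forecast of 26.0 kcal/mol for the barrier in electronic energy above the reactant at its lowest located minimum at ωB97M-V/def2-TZVP//B3LYP-D3(BJ)/def2-SVP in the gas phase proved 6.3 kcal/mol too high.

I turn to the starting point of the count. The minimum at the reactant end of the path is a starting point of its own. Counted from there, the climb comes to a barrier of 19.7 kcal/mol in electronic energy above the minimum at the reactant end of the path at ωB97M-V/def2-TZVP//B3LYP-D3(BJ)/def2-SVP in the gas phase.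

Next I keep the structures and change the level. One set of structures, the saddle point and the minima on both sides as optimised at B3LYP-D3(BJ)/def2-SVP, gives a barrier in electronic energy above the reactant at its lowest located minimum in the gas phase of 19.9 kcal/mol at B3LYP-D3(BJ)/def2-SVP, 20.4 kcal/mol at ωB97X-D/6-311+G(d,p), 21.3 kcal/mol at ωB97X-D/def2-SVP, 21.3 kcal/mol at ωB97X-D/def2-TZVP and 19.7 kcal/mol at ωB97M-V/def2-TZVP.

I take the shifts one at a time. With B3LYP-D3(BJ)/def2-SVP as the reference, ωB97X-D/6-311+G(d,p)//B3LYP-D3(BJ)/def2-SVP moves the barrier, counted from the reactant at its lowest located minimum, by no more than 0.5 kcal/mol, in electronic energy in the gas phase: the two values count as about the same. Next, with B3LYP-D3(BJ)/def2-SVP as the reference, ωB97X-D/def2-SVP//B3LYP-D3(BJ)/def2-SVP gives a barrier, counted from the reactant at its lowest located minimum, that is 1.4 kcal/mol higher, in electronic energy in the gas phase. Last of the three, with B3LYP-D3(BJ)/def2-SVP as the reference, ωB97X-D/def2-TZVP//B3LYP-D3(BJ)/def2-SVP gives a barrier, counted from the reactant at its lowest located minimum, that is 1.4 kcal/mol higher, in electronic energy in the gas phase.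

I add the continuum models now, two for each solvent. Going from the gas phase to a conductor-like polarizable continuum model of toluene at B3LYP-D3(BJ)/def2-SVP, in electronic energy, moves the barrier, counted from the reactant at its lowest located minimum, by 0.7 kcal/mol: the two values count as about the same. The other model of that solvent says that going from the gas phase to the SMD (solvation model based on density) continuum model of toluene at B3LYP-D3(BJ)/def2-SVP, in electronic energy, lowers the barrier, counted from the reactant at its lowest located minimum, by 1.4 kcal/mol. I turn to the second solvent. Going from the gas phase to a conductor-like polarizable continuum model of acetonitrile at B3LYP-D3(BJ)/def2-SVP, in electronic energy, lowers the barrier, counted from the reactant at its lowest located minimum, by 1.4 kcal/mol. Its other model says that going from the gas phase to the SMD (solvation model based on density) continuum model of acetonitrile at B3LYP-D3(BJ)/def2-SVP, in electronic energy, lowers the barrier, counted from the reactant at its lowest located minimum, by 2.2 kcal/mol.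

Where does the step lead? It ends at `Cc1cc(-c2cc(F)cc(F)c2)cc2nnnn12`. The geometry's own level shows a -0.3 kcal/mol reaction energy in electronic energy between the minima at the two ends of the path at B3LYP-D3(BJ)/def2-SVP in the gas phase. The two ends of the path show a -5.4 kcal/mol reaction energy in electronic energy between the minima at the two ends of the path at ωB97M-V/def2-TZVP//B3LYP-D3(BJ)/def2-SVP in the gas phase. The count between the two species shows a -5.4 kcal/mol reaction energy in electronic energy between the reactant and the product, each at its lowest located minimum at ωB97M-V/def2-TZVP//B3LYP-D3(BJ)/def2-SVP in the gas phase. The blind forecast of -3.0 kcal/mol for the reaction energy in electronic energy between the reactant and the product, each at its lowest located minimum at ωB97M-V/def2-TZVP//B3LYP-D3(BJ)/def2-SVP in the gas phase proved 2.4 kcal/mol too high.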